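`c1coc(/[CH:1]=[CH:2]/[CH:4]=[CH2:9])c1.c1coc([CH:5]=[O:6])n1`

What happens to the barrier of this ring closure if the group on C1 is a 2-furyl group in place of a methyl group?

Let us start with what the drawing tells us, before any energy: `c1coc(/[CH:1]=[CH:2]/[CH:4]=[CH2:9])c1.c1coc([CH:5]=[O:6])n1>>c1coc([C@H:1]2[CH:2]=[CH:4][CH2:9][C@@H:5](c3ncco3)[O:6]2)c1`. The diene `[CH2:9]=[CH:4]/[CH:2]=[CH:1]/c1ccco1` carries its 2-furyl group on C1, and its other end, C9, is a plain methylene end. The aldehyde `[O:6]=[CH:5]c1ncco1` carries an oxazole ring on C5. The new bonds are C9-C5 and C1-O6, so a ring of six atoms closes. Now compare the second reaction: `C/[CH:1]=[CH:2]/[CH:4]=[CH2:9].c1coc([CH:5]=[O:6])n1>>C[C@H:1]1[CH:2]=[CH:4][CH2:9][C@@H:5](c2ncco2)[O:6]1`. Here a methyl group stands on C1, and the rest of the drawing stays the same. So the one change sits directly on an atom that forms a new bond.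

What might one guess from the structures alone? The forecaster reasoned that the ring oxygen of the 2-furyl group would push electron density through the diene and make it the stronger nucleophile toward C5. It expected a methyl group to do this to a lesser degree. The forecaster judged that this activation would outweigh the conjugation lost at C1 and the size of the ring. The forecaster concluded that the 2-furyl member would have the lower barrier. It also guessed how wide the gap would be.

Unless something else is named, an energy here is an electronic energy at ωB97M-V/def2-TZVP on geometries from B3LYP-D3(BJ)/def2-SVP in the gas phase and a barrier is counted from the separated molecules. The blind forecast that the 2-furyl member would have the lower barrier does not hold: the barrier in electronic energy above the separated molecules at ωB97M-V/def2-TZVP//B3LYP-D3(BJ)/def2-SVP in the gas phase for the methyl member, 19.2 kcal/mol, is lower than that for the 2-furyl member, 20.5 kcal/mol. The barrier in electronic energy above the separated molecules at ωB97M-V/def2-TZVP//B3LYP-D3(BJ)/def2-SVP in the gas phase of the methyl member lies 1.3 kcal/mol below that of the 2-furyl member. On the width of that gap, the blind forecast of 2.5 kcal/mol for the gap by which the 2-furyl member would lie below the other, both barriers taken in electronic energy above the separated molecules at ωB97M-V/def2-TZVP//B3LYP-D3(BJ)/def2-SVP in the gas phase, came out 3.8 kcal/mol too large.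

Now we can look at each transition state in turn. The charges are IAO charges and the bond orders are of Wiberg's kind, in the IAO basis, at B3LYP-D3(BJ)/def2-SVP. The group stands on C1, and the bond to ask about next is C1-O6. At the transition state of the 2-furyl member, C1-O6 is less advanced than C9-C5. At the carbon end of that bond, the charge on C1 at the transition state of the methyl member, 0.04 e, is more positive than that at the transition state of the 2-furyl member, -0.02 e. At its oxygen end, the charge on O6 at the transition state of the 2-furyl member, -0.49 e, is more negative than that at the transition state of the methyl member, -0.45 e.

How evenly do the two new bonds change? In the calculation, the synchronicity at the transition state of the 2-furyl member, 0.70, is smaller than that at the transition state of the methyl member, 0.89. Across the pair, the two members are about the same in the mean share of their change in bond order that the two forming bonds have made, the charge on C9 and the charge on C5, all at the transition state. As for the position along the path, the transition state is central in both members.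

The step ends at the rings `C1=C[C@H](c2ccco2)O[C@H](c2ncco2)C1` and `C[C@H]1C=CC[C@@H](c2ncco2)O1`, in that order, and the reaction energy in electronic energy between the separate, relaxed molecules of the two sides at ωB97M-V/def2-TZVP//B3LYP-D3(BJ)/def2-SVP in the gas phase for the 2-furyl member, -23.4 kcal/mol, is higher than that for the methyl member, -29.5 kcal/mol. For a second look at the barriers, the barrier in electronic energy above the separated molecules at B3LYP-D3(BJ)/def2-SVP in the gas phase for the 2-furyl member, 17.2 kcal/mol, is higher than that for the methyl member, 15.2 kcal/mol.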